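I begin with what is drawn. The first reaction is `[CH:9]#[N+:3][S-:2].CC(=O)O[C:8]1=[CH:6]CCCC1>>CC(=O)O[C@:8]12CCCC[C@H:6]1[CH:9]=[N:3][S:2]2`. The small partner is `[CH:9]#[N+:3][S-:2]`, a chain of C9, N3 and S2. The ring partner is `CC(=O)O[C:8]1=[CH:6]CCCC1`, with a double bond between C6 and C8. C8 carries the acetoxy group through its oxygen. C6 carries one hydrogen and no group. Two bonds form: C9-C6 and S2-C8. C6-C8 drops to a single bond, and C9-N3 drops from a triple to a double bond. The second reaction is `[CH:9]#[N+:3][S-:2].c1coc([C:8]2=[CH:6]CCCC2)n1>>c1coc([C@@:8]23CCCC[C@@H:6]2[CH:9]=[N:3][S:2]3)n1`. The small partner is the same. The one change is the group on C8: the oxazol-2-yl group stands where the acetoxy group stood. So the change sits directly on an atom that gains a bond.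

Now I turn to what a forecaster made of these structures. The forecaster reasoned that the ester oxygen would push electron density onto C6. It expected nucleophilic C6 to meet electrophilic C9. It argued that positive character at C8 would be stabilised by that oxygen. For the oxazol-2-yl member the forecaster expected the azole to pull density away from C6. The forecaster thought that conjugation in the starting alkene would be partly sacrificed as C8 pyramidalized. It concluded that the acetoxy member would have the lower barrier and guessed a size for the gap.

Unless something else is named, an energy here is an electronic energy at ωB97M-V/def2-TZVP on geometries from B3LYP-D3(BJ)/def2-SVP in the gas phase, and a barrier is counted from the separated molecules. The blind forecast that the acetoxy member would have the lower barrier does not hold: the barrier in electronic energy above the separated molecules at ωB97M-V/def2-TZVP//B3LYP-D3(BJ)/def2-SVP in the gas phase for the acetoxy member, 12.1 kcal/mol, is higher than that for the oxazol-2-yl member, 10.9 kcal/mol. On the margin, the blind forecast of 2.0 kcal/mol for the gap by which the acetoxy member would lie below the other, both barriers taken in electronic energy above the separated molecules at ωB97M-V/def2-TZVP//B3LYP-D3(BJ)/def2-SVP in the gas phase, came out 3.2 kcal/mol too large. The barrier in electronic energy above the separated molecules at ωB97M-V/def2-TZVP//B3LYP-D3(BJ)/def2-SVP in the gas phase of the oxazol-2-yl member lies 1.2 kcal/mol below that of the acetoxy member.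

I go to the two transition states now. The bond orders are of Wiberg's kind, in the IAO basis, at B3LYP-D3(BJ)/def2-SVP. The group stands on C8. The next bond to ask about is S2-C8. S2-C8 at the transition state of the oxazol-2-yl member, 2.98 Å, is longer than that bond at the transition state of the acetoxy member, 2.91 Å. I want both new bonds in each structure now. The acetoxy member shows 2.13 Å for C9-C6 and 2.91 Å for S2-C8 at the transition state of the acetoxy member. Turning to the oxazol-2-yl member, I see 2.12 Å for C9-C6 and 2.98 Å for S2-C8 at the transition state of the oxazol-2-yl member. The two members are about the same in the C9-C6 distance, the share of its change in bond order that C9-C6 has made and the share of its change in bond order that S2-C8 has made, all at the transition state. I stay with the oxazol-2-yl member. At the transition state of the oxazol-2-yl member, S2-C8 is less advanced than C9-C6. I ask where the two saddle points stand on the path. The transition state is early in both members. Then I ask where the step ends. The reaction energy in electronic energy between the separate, relaxed molecules of the two sides at ωB97M-V/def2-TZVP//B3LYP-D3(BJ)/def2-SVP in the gas phase for the acetoxy member, -52.3 kcal/mol, is lower than that for the oxazol-2-yl member, -48.4 kcal/mol. A last pair of barriers remains. The barrier in electronic energy above the separated molecules at B3LYP-D3(BJ)/def2-SVP in the gas phase for the acetoxy member, 6.0 kcal/mol, is higher than that for the oxazol-2-yl member, 4.9 kcal/mol. Does the S2-C8 distance at the transition state go along with the barrier in this pair? In this pair the lower barrier in electronic energy above the separated molecules at ωB97M-V/def2-TZVP//B3LYP-D3(BJ)/def2-SVP in the gas phase goes with the longer S2-C8 distance at the transition state.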